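The bonds to be made and broken can be read from `FC(F)(F)O[c:3]1nc[cH:8][n:1][n:4]1.CC(C)[C:2]#[CH:7]>>CC(C)[c:2]1[c:3](OC(F)(F)F)nc[cH:8][cH:7]1.[N:1]#[N:4]`: C3-C2 and C8-C7 form, C3-N4 and N1-C8 break. In the six-membered ring of the first reactant, N1 and N4 are neighbours, C3 is bonded to N4 and carries the trifluoromethoxy group, and C8 is bonded to N1. The alkyne carries the isopropyl group on C2 and a hydrogen on C7. N1 and N4 leave as dinitrogen, and a new six-membered ring remains, with C2, C3, C7 and C8 among its atoms. The saddle point and the minima on both sides were optimised at B3LYP-D3(BJ)/def2-SVP, and each other level named here is a single point on those structures. As drawn, from left to right, this step is a Diels-Alder reaction of a triazine or pyridazine with an alkyne in which dinitrogen leaves in the same kinetic step. From the saddle point the path followed at this level leads down to the aromatic ring and dinitrogen and passes the bicyclic adduct's geometry without stopping at a minimum.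

How high does the saddle point lie above the separated molecules, and how far does that number differ from level to level? For the energies below, here the level is B3LYP-D3(BJ)/def2-SVP in the gas phase, energies are told in electronic energy and a barrier is measured from the separated molecules, save where something else is named. The first case replaces only the basis set, and with B3LYP-D3(BJ)/def2-SVP as the reference, B3LYP-D3(BJ)/6-31G(d)//B3LYP-D3(BJ)/def2-SVP gives a barrier, counted from the separated molecules, that is 1.5 kcal/mol lower, in electronic energy in the gas phase. The second case replaces both functional and basis set, and with B3LYP-D3(BJ)/def2-SVP as the reference, M06-2X/6-311+G(d,p)//B3LYP-D3(BJ)/def2-SVP gives a barrier, counted from the separated molecules, that is 2.4 kcal/mol higher, in electronic energy in the gas phase. The third case keeps that second functional with another basis set, and with B3LYP-D3(BJ)/def2-SVP as the reference, M06-2X/def2-TZVP//B3LYP-D3(BJ)/def2-SVP gives a barrier, counted from the separated molecules, that is 5.1 kcal/mol higher, in electronic energy in the gas phase. The fourth case keeps the basis set of the third and brings in a third functional, and with B3LYP-D3(BJ)/def2-SVP as the reference, PBE0-D3(BJ)/def2-TZVP//B3LYP-D3(BJ)/def2-SVP moves the barrier, counted from the separated molecules, by no more than 0.8 kcal/mol, in electronic energy in the gas phase: the two values count as about the same. What, then, is the barrier itself at each level? Keeping the structures of the saddle point and of the minima on both sides as B3LYP-D3(BJ)/def2-SVP gave them, the barrier in electronic energy above the separated molecules in the gas phase is 18.3 kcal/mol at B3LYP-D3(BJ)/def2-SVP, 16.8 kcal/mol at B3LYP-D3(BJ)/6-31G(d), 20.7 kcal/mol at M06-2X/6-311+G(d,p), 23.4 kcal/mol at M06-2X/def2-TZVP and 19.1 kcal/mol at PBE0-D3(BJ)/def2-TZVP.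

What separates the two sides of the reaction in energy? The calculation gives a reaction energy that comes to -100.9 kcal/mol in electronic energy between the separate, relaxed molecules of the two sides at B3LYP-D3(BJ)/def2-SVP in the gas phase. Beside it stands a reaction energy that comes to -100.8 kcal/mol in electronic energy between the separate, relaxed molecules of the two sides at B3LYP-D3(BJ)/6-31G(d)//B3LYP-D3(BJ)/def2-SVP in the gas phase. Next comes a reaction energy that comes to -102.4 kcal/mol in electronic energy between the separate, relaxed molecules of the two sides at M06-2X/6-311+G(d,p)//B3LYP-D3(BJ)/def2-SVP in the gas phase, and then a reaction energy that comes to -101.1 kcal/mol in electronic energy between the separate, relaxed molecules of the two sides at M06-2X/def2-TZVP//B3LYP-D3(BJ)/def2-SVP in the gas phase. The series ends with a reaction energy that comes to -99.9 kcal/mol in electronic energy between the separate, relaxed molecules of the two sides at PBE0-D3(BJ)/def2-TZVP//B3LYP-D3(BJ)/def2-SVP in the gas phase.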